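Student: What exactly changes in this molecule when it comes apart, bond by bond?

Tutor: Take the drawing and read it from left to right: `C[C@@:5]1(C(F)(F)F)[CH2:2][C:4](=O)[O:3]1>>C[C:5](C(F)(F)F)=[CH2:2].O=[C:4]=[O:3]`. As drawn, from left to right, this step is a loss of carbon dioxide from a beta-lactone ([2+2] cycloreversion to an alkene).

Start with the groups on the atoms that take part. C5 is a quaternary carbon: it bears a methyl group and a trifluoromethyl group and is also bonded to O3 and C2. These four substituents all differ, and the drawing marks C5 as a stereocentre. C2 is a methylene carbon with two hydrogens, and it stands between C5 and C4. C4 is the carbonyl carbon of the ester group: it bears a doubly bonded oxygen without a label and is singly bonded to C2 and O3. O3 is the ring oxygen, bonded to C4 and C5.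

The ring consists of C2, C4, O3 and C5, four atoms in all.

Now compare the two sides of the drawing. Two bonds break, C2-C4 and C5-O3, and these two ring bonds share no atom. The other two ring bonds remain, and each gains a second bond: C2-C5 rises to a double bond, and O3-C4 rises to a double bond. The ring is gone, and two molecules stand in its place. One is the alkene `[CH2:2]=[C:5](C)C(F)(F)F`, whose C5 keeps its methyl and trifluoromethyl groups and is a stereocentre no longer, while C2 is now a methylene end. The other is carbon dioxide, `O=[C:4]=[O:3]`, whose C4 bears O3 and the carbonyl oxygen, each by a double bond.

In this class one molecule passes through the saddle point; level, geometries and harmonic frequencies: B3LYP-D3(BJ)/def2-SVP, gas phase; both barriers count from the reactant at its lowest located minimum.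

Vibrations keep half a quantum each even at absolute zero: the zero-point energy; its change on the way to the saddle point goes into the barrier.

The barrier goes from 40.0 kcal/mol in electronic energy to 37.4 kcal/mol with zero-point energy: by -2.6 kcal/mol.

Over 170 counted reactions of the class: a median of -2.4 kcal/mol, -2.8 kcal/mol to -2.0 kcal/mol for four in five.

For a further reaction of the class: its electronic barrier less 2.4 kcal/mol, margin 0.4 kcal/mol: enough in at least four of five counted reactions.

What the median correction gives here, 37.6 kcal/mol, misses the computed 37.4 kcal/mol by 0.2 kcal/mol: inside the margin.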